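The reaction as drawn is `C1CO[B:3]([CH3:2])O1.Fc1cc(F)cc([C:5](=[O:1])[OH:7])c1>>[CH4:2].Fc1cc(F)cc([C:5]([O:1][B:3]2OCCO2)=[O:7])c1`. On the left, B3 carries a methyl group, C2, and two oxygen atoms of a five-membered ring. In the other molecule, C5 carries the doubly bonded O1 and the hydroxyl oxygen O7 with its hydrogen H7, and it stands on a benzene ring with fluorine atoms at both meta positions.

Which bonds have to change? B3-O1 forms and C2-H7 forms, while B3-C2 breaks and H7-O7 breaks. O7-C5 rises to a double bond and C5-O1 drops to a single bond, so the methyl group leaves with H7 as methane and the boron ends up on O1. The step drawn here, read from left to right, is a protonolysis of a carbon-boron bond by a carboxylic acid through a six-membered ring. At the saddle point the reacting atoms B3, O1, C5, O7, H7 and C2 form a ring of six atoms.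

The saddle point and the minima on both sides were optimised at B3LYP-D3(BJ)/def2-SVP, and every other level here is a single point on those geometries. That leaves three questions. How high is the barrier at each level? What reaction energy does each level give? How far does each barrier stand from the one at the geometry's own level?

The setting, unless another is named: electronic energy, B3LYP-D3(BJ)/def2-SVP, the gas phase, with a barrier measured from the separated molecules. The geometry's own level gives a barrier that comes to 22.0 kcal/mol in electronic energy above the separated molecules at B3LYP-D3(BJ)/def2-SVP in the gas phase. One single point brings a barrier that comes to 25.0 kcal/mol in electronic energy above the separated molecules at B3LYP-D3(BJ)/6-31G(d)//B3LYP-D3(BJ)/def2-SVP in the gas phase. A second carries a barrier that comes to 22.9 kcal/mol in electronic energy above the separated molecules at M06-2X/6-31G(d)//B3LYP-D3(BJ)/def2-SVP in the gas phase. A third carries a barrier that comes to 18.5 kcal/mol in electronic energy above the separated molecules at PBE0-D3(BJ)/def2-SVP//B3LYP-D3(BJ)/def2-SVP in the gas phase. The fourth yields a barrier that comes to 23.4 kcal/mol in electronic energy above the separated molecules at ωB97X-D/def2-SVP//B3LYP-D3(BJ)/def2-SVP in the gas phase. The fifth yields a barrier that comes to 26.0 kcal/mol in electronic energy above the separated molecules at ωB97M-V/def2-TZVP//B3LYP-D3(BJ)/def2-SVP in the gas phase.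

Now the energy of the whole step, from the two molecules on the left to the two on the right. The geometry's own level yields a reaction energy of -21.1 kcal/mol in electronic energy between the separate, relaxed molecules of the two sides at B3LYP-D3(BJ)/def2-SVP in the gas phase. Beside it stand a reaction energy of -24.6 kcal/mol in electronic energy between the separate, relaxed molecules of the two sides at B3LYP-D3(BJ)/6-31G(d)//B3LYP-D3(BJ)/def2-SVP in the gas phase and a reaction energy of -24.9 kcal/mol in electronic energy between the separate, relaxed molecules of the two sides at M06-2X/6-31G(d)//B3LYP-D3(BJ)/def2-SVP in the gas phase. The remaining single points yield a reaction energy of -18.9 kcal/mol in electronic energy between the separate, relaxed molecules of the two sides at PBE0-D3(BJ)/def2-SVP//B3LYP-D3(BJ)/def2-SVP in the gas phase, a reaction energy of -19.3 kcal/mol in electronic energy between the separate, relaxed molecules of the two sides at ωB97X-D/def2-SVP//B3LYP-D3(BJ)/def2-SVP in the gas phase and a reaction energy of -18.9 kcal/mol in electronic energy between the separate, relaxed molecules of the two sides at ωB97M-V/def2-TZVP//B3LYP-D3(BJ)/def2-SVP in the gas phase.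

That leaves the last question: set beside the barrier from the geometry's own level, how far apart does each single point stand? Taking the levels in the same order, going from B3LYP-D3(BJ)/def2-SVP to B3LYP-D3(BJ)/6-31G(d)//B3LYP-D3(BJ)/def2-SVP, in electronic energy in the gas phase, raises the barrier, counted from the separated molecules, by 3.0 kcal/mol. Next, going from B3LYP-D3(BJ)/def2-SVP to M06-2X/6-31G(d)//B3LYP-D3(BJ)/def2-SVP, in electronic energy in the gas phase, moves the barrier, counted from the separated molecules, by 0.9 kcal/mol: the two values count as about the same. Then, going from B3LYP-D3(BJ)/def2-SVP to PBE0-D3(BJ)/def2-SVP//B3LYP-D3(BJ)/def2-SVP, in electronic energy in the gas phase, lowers the barrier, counted from the separated molecules, by 3.5 kcal/mol. In turn, going from B3LYP-D3(BJ)/def2-SVP to ωB97X-D/def2-SVP//B3LYP-D3(BJ)/def2-SVP, in electronic energy in the gas phase, raises the barrier, counted from the separated molecules, by 1.4 kcal/mol. And finally, going from B3LYP-D3(BJ)/def2-SVP to ωB97M-V/def2-TZVP//B3LYP-D3(BJ)/def2-SVP, in electronic energy in the gas phase, raises the barrier, counted from the separated molecules, by 4.0 kcal/mol.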